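The drawn reaction is `c1(ccccc1/[CH:9]=[CH:2]/C(c1cnc(CCC)cn1)=O)O.[CH:8]1=[CH:7][CH:6]=[CH:4]C1.C(Nc1cc(C(F)(F)F)cc(c1)C(F)(F)F)(=S)Nc1cc(C(F)(F)F)cc(C(F)(F)F)c1>>CCCc1ncc(nc1)C([C@@H:2]1[C@H:8]2C[C@@H:4]([C@H:9]1c1c(O)cccc1)[CH:6]=[CH:7]2)=O.C(F)(F)(c1cc(NC(=S)Nc2cc(C(F)(F)F)cc(c2)C(F)(F)F)cc(c1)C(F)(F)F)F`.

The reaction is a Diels-Alder reaction of an unsaturated carbonyl compound with a thiourea beside it.

What can be read off the drawing? The substrate carries an alkene between C2 and C9. C2 stands on the carbonyl group, and C9 stands on the ring that bears the hydroxy group. In the cyclopentadiene, C4 and C8 are the ends of the diene, and the methylene carbon joins them. In the product C9-C4 and C2-C8 are new bonds. C2-C9, C4-C6 and C7-C8 each drop to a single bond, and C6-C7 becomes a double bond. The diaryl thiourea stands unchanged on both sides.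

Which new bond should be the tighter one at the saddle point? The forecaster was given the drawings, the bonds that change, the method and the questions, and no number. The forecaster reasoned that the thiourea would bind the carbonyl oxygen and lower the acceptor orbital of the enone. The forecaster argued that the pyrazine ring would activate the ketone further. The forecaster concluded that the largest acceptor coefficient would lie on the beta carbon C9 and that C4 should attack there. Bonding at C2 should come later, because charge building up on C2 would be delocalised into the carbonyl. The ortho-hydroxyphenyl group on C9 should temper that imbalance somewhat, through lost conjugation and its electron donation. The forecaster judged that the carbonyl and the thiourea should still dominate. The forecaster expected a clearly shorter C9-C4 than C2-C8.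

How high should the barrier be? The forecaster reasoned that counting from a stabilised associated reactant state would raise the apparent barrier. The forecaster thought that lost conjugation in the beta-aryl enone would raise it further. The forecaster judged that activation by the thiourea and the reactive, pre-planarised diene would lower it.

Now the energies. Both energies and geometries stem from a neural network potential named OrbMol v2. The potential was fitted to ωB97M-V with def2-TZVPD. A small network taught on like steps at the potential's target DFT level corrected both geometries and energies. Numbers mean gas-phase electronic energy, counted from the starting minimum; in that minimum the molecules form one complex. The reaction comes with an energy change of -17.3 kcal/mol from one end of the path to the other, the products staying together as one complex. Reaching the transition state takes an activation barrier of 15.7 kcal/mol. The blind guess of 17.0 kcal/mol for the barrier was 1.3 kcal/mol too high. The start is one located arrangement of the partners, in one conformer, which need not be the lowest.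

How far have the bonds changed at the transition state? The Wiberg bond orders were computed with GFN2-xTB. The new bonds show a C9-C4 bond order of 0.43 in the transition structure and a C2-C8 bond order of 0.19. The alkene bond of the substrate has a C2-C9 bond order of 1.34. The diene carbons show a C4-C6 bond order of 1.38, a C6-C7 bond order of 1.40 and a C7-C8 bond order of 1.51.

What of the distances? For the bond between C9 and C4, the optimised structures give C9-C4 measuring 1.57 Å at the path's end and a C9-C4 distance of 2.01 Å at the transition state. The forecast of 2.08 Å for C9-C4 lay 0.07 Å too long.

The other new bond remains. Its optimised structures give a C2-C8 distance of 1.58 Å in the path's last minimum and a C2-C8 distance of 2.44 Å at the saddle. The forecast of 2.50 Å for C2-C8 lay 0.06 Å too long. Not drawn is a hydrogen bond at all three points, from a hydrogen on nitrogen of the diaryl thiourea to a carbonyl oxygen. Not drawn is a hydrogen bond at all three points, from another hydrogen on nitrogen of the diaryl thiourea to a carbonyl oxygen. The carbonyl group on the alkene lies under the diene (endo), and the other approach is not told here.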